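The ring of atoms in which the bonds change belongs to this reaction: `CS(=O)(=O)[N:4]=[N+:9]=[N-:3].O=C1OCC[C:1]1=[CH2:2]>>CS(=O)(=O)[N:4]1[N:9]=[N:3][C@:1]2(CCOC2=O)[CH2:2]1`. At the transition state it holds five atoms: N4, N9, N3, C1 and C2.

What do the drawn structures say about those atoms? N4 carries the sulfonyl group, N9 is the middle of the nitrogen chain, and N3 is its open end. C1 belongs to a five-membered ring with an ester group and is bonded to the carbonyl carbon of that group, while C2 is the methylene end of the double bond.

Which bonds must change? Two bonds form, N4-C2 and N3-C1. C2-C1 drops to a single bond, and N4-N9 drops to a single bond. The product holds a second five-membered ring, and C1 belongs to both rings. As drawn, from left to right, this step is a 1,3-dipolar cycloaddition of an azide to an alkene.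

How high is the saddle point, and what does that height become from one kind of energy to the next? What follows is electronic energy at ωB97M-V/def2-TZVP on geometries from B3LYP-D3(BJ)/def2-SVP in the gas phase, with each barrier counted from the separated molecules, wherever nothing else is named. The step carries a barrier that comes to 16.4 kcal/mol above the separated molecules, in electronic energy at ωB97M-V/def2-TZVP//B3LYP-D3(BJ)/def2-SVP in the gas phase.

What does zero-point energy do to this figure? Here the step has a barrier that comes to 17.8 kcal/mol above the separated molecules, in electronic energy with zero-point energy at ωB97M-V/def2-TZVP//B3LYP-D3(BJ)/def2-SVP in the gas phase. The barrier, counted from the separated molecules, rises by 1.4 kcal/mol when electronic energy with zero-point energy takes the place of electronic energy at B3LYP-D3(BJ)/def2-SVP in the gas phase.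

And enthalpy? The same saddle point has a barrier that comes to 17.1 kcal/mol above the separated molecules, in enthalpy at ωB97M-V/def2-TZVP//B3LYP-D3(BJ)/def2-SVP in the gas phase. The barrier, counted from the separated molecules, moves by 0.7 kcal/mol when enthalpy takes the place of electronic energy at B3LYP-D3(BJ)/def2-SVP in the gas phase: the two values count as about the same.

What does free energy make of it? The calculation arrives at a barrier that comes to 31.9 kcal/mol above the separated molecules, in free energy (harmonic, 1 atm) at ωB97M-V/def2-TZVP//B3LYP-D3(BJ)/def2-SVP in the gas phase. The barrier, counted from the separated molecules, rises by 15.5 kcal/mol when free energy (harmonic, 1 atm) takes the place of electronic energy at B3LYP-D3(BJ)/def2-SVP in the gas phase.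

Does the treatment of the low modes move that figure? The step then has a barrier that comes to 32.0 kcal/mol above the separated molecules, in free energy (low modes after Grimme, 1 atm) at ωB97M-V/def2-TZVP//B3LYP-D3(BJ)/def2-SVP in the gas phase.

What remains is the standard state. For dissolved molecules, the standard state of a free energy is the reference concentration, unit molarity, at which every species is counted. With that reference the step has a barrier that comes to 30.0 kcal/mol above the separated molecules, in free energy (harmonic, 1 M) at ωB97M-V/def2-TZVP//B3LYP-D3(BJ)/def2-SVP in the gas phase. The low modes and that reference in one treatment give a barrier that comes to 30.1 kcal/mol above the separated molecules, in free energy (low modes after Grimme, 1 M) at ωB97M-V/def2-TZVP//B3LYP-D3(BJ)/def2-SVP in the gas phase.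

Where does the step lead? The path ends with a -20.0 kcal/mol reaction energy between the minima at the two ends of the path, in electronic energy at ωB97M-V/def2-TZVP//B3LYP-D3(BJ)/def2-SVP in the gas phase. The same path carries a -13.9 kcal/mol reaction energy between the minima at the two ends of the path, in electronic energy at B3LYP-D3(BJ)/def2-SVP in the gas phase.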